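I begin with what the forecaster had. It saw the structures, the bonds that change, the level, the medium and the question. It saw no number of the calculation. I begin at the same drawing.

The reaction as drawn is `c1cccc(O[C@:5](OC(C)(C)C)([O-:4])[NH2+:1]C[C@](O)(C(F)(F)F)CC(=O)O)c1.c1c[nH:7][c:11](=[O:3])cc1>>FC([C@@](C[NH:1][C@:5]([OH:4])(OC(C)(C)C)Oc1ccccc1)(CC(O)=O)O)(F)F.c1cc[n:7][c:11]([OH:3])c1`.

What happens here is a proton relay through 2-pyridone which converts a zwitterionic tetrahedral adduct into the neutral form.

I read the left side. C5 bears O4, N1 and two further oxygens. One of those oxygens carries a tert-butyl group and the other a phenyl ring. O4 has a formal negative charge. N1 has a formal positive charge and holds H1. In the pyridone, N7 holds H7 and C11 bears O3 as a carbonyl oxygen. On the right side both formal charges are gone. O4-H7 forms. H1-O3 forms. N1-H1 breaks. N7-H7 breaks. O3-C11 falls to a single bond. So two bonds form and two break.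

Now I turn to the forecast. The forecaster reasoned that separated charges on nearby atoms would be very costly in the gas phase. It expected O4 to be an extremely strong base. The forecaster reasoned that N1 would be unusually acidic, with three electronegative oxygens on the neighbouring carbon. Neutralising those charges should make the step strongly downhill, even after paying for what the forecaster mistook for the less favourable tautomer; in the gas phase the hydroxypyridine is in fact slightly more stable than the pyridone. The barrier should then mostly reflect the reorganisation of a ring of weak contacts.

The forecaster judged O4 to be the stronger driving partner, so H7 should move first. That motion should leave the pyridone with developing anionic character. The forecaster reasoned that this charge would make O3 basic enough to pull H1 from N1. It pictured N7-H7 clearly stretched at the saddle point. H1 should stay mainly on N1, in a strong weak-contact attachment to O3. The forecaster expected an early transition state, and that should keep both lengths short of product-like values.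

Now the calculation.

The energies and coordinates are those of the neural network potential OrbMol v2.

The measure is gas-phase electronic energy, from the starting minimum; at the reactant end the molecules lie together as a single complex.

How high is the step? It has a barrier of 4.5 kcal/mol. One arrangement and conformer of the partners was followed, and a lower one is not ruled out.

The blind forecast of 3.5 kcal/mol for the barrier turned out 1.0 kcal/mol too low.

Next comes a reaction energy of -4.0 kcal/mol, between the two end minima, the products staying together as one complex.

Now the geometry, and I begin with H7. Its bond to N7 shows N7-H7 at 1.04 Å at the start of the path, and beside it stands an N7-H7 distance of 1.11 Å at the saddle.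

The forecast of 1.30 Å for N7-H7 was 0.19 Å too long.

On the receiving side of H7 I note O4-H7 at 1.44 Å at the saddle and an O4-H7 distance of 1.00 Å in the path's last minimum.

GFN2-xTB supplied the Wiberg bond orders.

For H7 I write down a bond order of 0.67 for N7-H7 at the transition state and a bond order of 0.22 for O4-H7.

Then H1. On N1 I note N1-H1 of length 1.06 Å at the reactant end of the path and an N1-H1 distance of 1.34 Å in the transition structure. Its two bond orders are a bond order of 0.37 for N1-H1 and a bond order of 0.49 for H1-O3. So the guesses that H7 would move first and that H1 would stay mainly on N1 did not hold. Heavy atoms enter as well, with a bond order of 1.32 for O3-C11 and a bond order of 1.22 for C5-O4.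

One distance remains, the one that ties H1 to O3. Its reference value is an H1-O3 distance of 0.99 Å in the path's last minimum. Against that stands an H1-O3 distance of 1.17 Å at the saddle point.

The forecast of 1.40 Å for H1-O3 proved 0.23 Å too long. The potential stands in for ωB97M-V in def2-TZVPD. The energy of the saddle point was lowered by three tenths of a kcal/mol, a shift fitted to DFT on similar steps. Zero-point energy is left out of the electronic energies, while a hydrogen moves in this step.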